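`c1ccc([C:6]#[N+:8][N-:9][C:5](C2OCCO2)=[CH2:2])cc1`

A phenyl ring stands on C6, the carbon drawn with a triple bond to N8. A dioxolane ring stands on C5, joined through its carbon between the two oxygen atoms, and C5 also carries the methylene end C2 through a double bond. N8 bears a positive formal charge, N9 bears a negative one, and N9 links this chain to C5. The reaction as drawn is `c1ccc([C:6]#[N+:8][N-:9][C:5](C2OCCO2)=[CH2:2])cc1>>c1ccc([C:6]2=[N:8][N:9]=[C:5](C3OCCO3)[CH2:2]2)cc1`. The product holds a new five-membered ring with two neighbouring nitrogen atoms, and the phenyl and dioxolane rings stand on it as substituents. The bond that forms is C6-C2. N9-C5 rises to a double bond, C5-C2 drops to a single bond, and C6-N8 is drawn triple on the left and double on the right.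

As drawn, from left to right, this step is a 1,5-electrocyclisation of an N-vinyl nitrile imine.

The saddle point and the minima on both sides were optimised at B3LYP-D3(BJ)/def2-SVP in the gas phase, and each other level enters as a single point on those geometries. How high is the barrier of this step at the level of the geometry? What does each of the other levels give for the same saddle point, and how far does each stand from the geometry's own level?

Energies are given in electronic energy at B3LYP-D3(BJ)/def2-SVP in the gas phase, unless something else is named, and a barrier is counted from the reactant at its lowest located minimum. Forming C6-C2 costs an 18.5 kcal/mol barrier in electronic energy above the reactant at its lowest located minimum at B3LYP-D3(BJ)/def2-SVP in the gas phase. The same saddle point shows a 19.1 kcal/mol barrier in electronic energy above the reactant at its lowest located minimum at B3LYP/def2-SVP//B3LYP-D3(BJ)/def2-SVP in the gas phase. A further single point yields an 18.5 kcal/mol barrier in electronic energy above the reactant at its lowest located minimum at PBE0-D3(BJ)/def2-SVP//B3LYP-D3(BJ)/def2-SVP in the gas phase. The step then carries a 17.7 kcal/mol barrier in electronic energy above the reactant at its lowest located minimum at M06-2X/6-31G(d)//B3LYP-D3(BJ)/def2-SVP in the gas phase. Two levels remain, and they share a functional and differ in basis set. The first of them yields a 17.6 kcal/mol barrier in electronic energy above the reactant at its lowest located minimum at ωB97X-D/def2-SVP//B3LYP-D3(BJ)/def2-SVP in the gas phase. The second yields a 15.8 kcal/mol barrier in electronic energy above the reactant at its lowest located minimum at ωB97X-D/def2-TZVP//B3LYP-D3(BJ)/def2-SVP in the gas phase.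

Now the two ends of the step, the open chain and the closed ring. Their energy difference comes out as a reaction energy of -37.5 kcal/mol in electronic energy between the separate, relaxed molecules of the two sides at B3LYP-D3(BJ)/def2-SVP in the gas phase. The same pair of minima shows a reaction energy of -36.8 kcal/mol in electronic energy between the separate, relaxed molecules of the two sides at B3LYP/def2-SVP//B3LYP-D3(BJ)/def2-SVP in the gas phase. The next single point yields a reaction energy of -42.6 kcal/mol in electronic energy between the separate, relaxed molecules of the two sides at PBE0-D3(BJ)/def2-SVP//B3LYP-D3(BJ)/def2-SVP in the gas phase. The series continues with a reaction energy of -47.1 kcal/mol in electronic energy between the separate, relaxed molecules of the two sides at M06-2X/6-31G(d)//B3LYP-D3(BJ)/def2-SVP in the gas phase. The pair that shares a functional gives a reaction energy of -46.3 kcal/mol in electronic energy between the separate, relaxed molecules of the two sides at ωB97X-D/def2-SVP//B3LYP-D3(BJ)/def2-SVP in the gas phase. Its second member gives a reaction energy of -47.3 kcal/mol in electronic energy between the separate, relaxed molecules of the two sides at ωB97X-D/def2-TZVP//B3LYP-D3(BJ)/def2-SVP in the gas phase.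

What remains is the distance of each barrier from the geometry's own level, taken in the same order. The dispersion term comes first, as a piece of that level itself. For this saddle point, at B3LYP-D3(BJ)/def2-SVP, in electronic energy, the D3(BJ) dispersion term moves the barrier, counted from the reactant at its lowest located minimum, by 0.6 kcal/mol, which counts as about the same. Among the single points, going from B3LYP-D3(BJ)/def2-SVP to PBE0-D3(BJ)/def2-SVP//B3LYP-D3(BJ)/def2-SVP, in electronic energy in the gas phase, moves the barrier, counted from the reactant at its lowest located minimum, by 0.0 kcal/mol, which counts as about the same. For the next one in the series, going from B3LYP-D3(BJ)/def2-SVP to M06-2X/6-31G(d)//B3LYP-D3(BJ)/def2-SVP, in electronic energy in the gas phase, moves the barrier, counted from the reactant at its lowest located minimum, by 0.8 kcal/mol, which counts as about the same. The pair with a shared functional closes the series. With the first of the two, going from B3LYP-D3(BJ)/def2-SVP to ωB97X-D/def2-SVP//B3LYP-D3(BJ)/def2-SVP, in electronic energy in the gas phase, moves the barrier, counted from the reactant at its lowest located minimum, by 0.9 kcal/mol, which counts as about the same. With the second, going from B3LYP-D3(BJ)/def2-SVP to ωB97X-D/def2-TZVP//B3LYP-D3(BJ)/def2-SVP, in electronic energy in the gas phase, lowers the barrier, counted from the reactant at its lowest located minimum, by 2.7 kcal/mol.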